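`Fc1ccc(-c2n[nH]cc2[CH:1]=[O:7])cc1.[IrH+:6]<-1<-2<-3<-4<-5([N:2](S(=O)(=O)c6ccc(cc6)C)CC[NH2:4]5)<-[cH]5[cH]1[cH]4[cH]2[cH-]35`

Begin with what stays the same. On both sides of the step you find a fluorophenyl ring joined to a pyrazole, the pyrazole keeps the hydrogen on its nitrogen, and iridium keeps its side-on ring. The sulfonyl group stays on N2, and a carbon bridge still links N2 to N4, which gives a ring through iridium. Here is the step: `Fc1ccc(-c2n[nH]cc2[CH:1]=[O:7])cc1.[IrH+:6]<-1<-2<-3<-4<-5([N:2](S(=O)(=O)c6ccc(cc6)C)CC[NH2:4]5)<-[cH]5[cH]1[cH]4[cH]2[cH-]35>>Fc1ccc(-c2n[nH]cc2[CH2:1][OH:7])cc1.[Ir+:6]1<-2<-3<-4<-5([NH:4]CC[N:2]1S(=O)(c1ccc(cc1)C)=O)<-[cH-]1[cH]2[cH]3[cH]4[cH]51`. Both energies and geometries were computed with OrbMol v2, a neural network potential.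

What sits on the metal? The ligands on Ir6 at the start include cyclopentadienyl and a tosylated ethylenediamine. Iridium also holds H6 as a hydride, and H4 sits on N4, which lends electrons to the metal. What about the charge? The charges drawn on the metal and on its ring cancel, and the complex is neutral.

Now turn to the other partner. C1 is the aldehyde carbon on the pyrazole, and O7 is its oxygen. On the far side of the step that aldehyde has become an alcohol, and N4 has become an amide nitrogen on iridium. What happens here is a transfer of two hydrogens, one from iridium and one from nitrogen, to a carbonyl group. Which atoms change partners? As the drawing has it, C1-H6 and O7-H4 form, and Ir6-H6 and N4-H4 break.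

The drawing leaves some matters open. Do the two molecules meet as separate partners or as one unit? The two molecules lie together as one complex at the start and at the end. And which way round do they meet? The aromatic ring on C1 points away from the ring ligand of Ir6, and the opposite arrangement was not computed.

Now take the shape at the three points, starting with the bonds that break. At the outset Ir6-H6 is 1.59 Å, at the top 1.94 Å. N4-H4 is 1.02 Å at the outset and 1.17 Å at the top. What of the bonds that form? C1-H6 moves from 1.23 Å at the top to 1.10 Å at the finish, and O7-H4 is 0.97 Å at the finish. The saddle-point length of O7-H4 is left out, as the method fixes it less well. What is happening at the top? At the saddle point the hydride lies nearer to carbon than to the metal but still bridges both, and the proton is on the move. How do the travelling hydrogens sit between their partners? The angle Ir6-H6-C1 is 147° at the top, and the angle N4-H4-O7 is 167° at the top.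

Follow the heavy atoms too. O7-C1 is 1.22 Å at the outset, 1.33 Å at the top and 1.41 Å at the finish. And the nitrogens on iridium? Ir6-N4 goes from 2.14 Å at the outset to 2.09 Å at the top and to 1.94 Å at the finish, and Ir6-N2 comes to 2.04 Å at the top, against 2.09 Å at the outset and 2.01 Å at the finish.

Now for the energies. OrbMol v2 approximates ωB97M-V/def2-TZVPD, and a small network trained at this level on similar steps corrected its electronic energies. Zero-point energy is not part of the electronic energies, while a hydrogen moves in this step. The zero is the starting minimum, in gas-phase electronic energy. To reach the top, you cross a 24.7 kcal/mol barrier. One arrangement and conformer of the partners was followed, and a lower one may exist. And the finish? The end lies 8.6 kcal/mol above the start.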